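Question: given `[H]/[O+]=[C-]\C=C/NC`, what does each of the two computed steps of this chain change, what molecule does each give, and how high does the energy profile stand?

Answer. The first structure, with labels `[H]/[O+]=[C-:1]\[CH:2]=[CH:6]/[NH:7]C`, has six heavy atoms in one unbranched chain, and it holds no ring. As drawn, an oxygen at one end carries a hydrogen and a formal positive charge. This oxygen is double bonded to C1, which carries a formal negative charge and has no hydrogen. C1 is single bonded to C2. C2 carries H2 and is double bonded to C6. C6 carries one hydrogen and is single bonded to N7. N7 carries one hydrogen and a methyl group, which closes the chain at its far end.

An atom keeps its label through the whole chain. Among like atoms of a molecule, which one carries a label on is our convention, no finding. From the first structure to the last, by the labels: C6-H2 and N7-C2 are there at the end and were not at the start; C2-H2 and C6-N7 were there at the start and are not at the end.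

Which of these changes belongs to which step? What molecule stands between the two steps? How far has each changing bond come at each saddle point, and how high is each barrier?

The first step is a hydrogen shift between two neighbouring carbons. By the labels, in step 1 C6-H2 forms and C2-H2 breaks. That gives `CNCC#CO`, with labels `C[NH:7][CH2:6][C:2]#[C:1]O`. In this product C6 is a methylene carbon: it holds two hydrogens, the former H2 among them, and it is single bonded to both C2 and N7. C2 has no hydrogen and is triple bonded to C1. C1 is single bonded to the oxygen, which is now the oxygen of a plain hydroxyl group. The drawing carries no formal charges. The heavy atoms stand in one unbranched chain, as in the reactant of this step.

At the saddle point the three atoms C2, H2 and C6 form a ring, and a bond that changes lies outside that ring. How far has each bond come there? The charges are IAO charges and the bond orders are of Wiberg's kind, in the IAO basis, at B3LYP-D3(BJ)/def2-SVP on the data set's geometries. The optimised saddle point has C6-H2 at 1.45 Å and C2-H2 at 1.33 Å at the saddle point of step 1. For the two bonds to H2 the calculation finds a C6-H2 bond order of 0.41 and a C2-H2 bond order of 0.41. The heavy-atom bonds around them show a C1-C2 bond order of 2.06, a C6-C2 bond order of 1.18 and a C6-N7 bond order of 1.23.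

How high is the barrier? A barrier counts from the molecule before its step, optimised on its own, and stands, like every energy here, at B3LYP-D3/TZVP in the gas phase; all are electronic energies, without zero-point or thermal corrections. The RGD1 data set reports no path followed from any of these saddle points at a DFT level: it tied each to its reaction by a trained classifier; the energies, at B3LYP-D3/TZVP, are the set's; the bond orders and charges, at B3LYP-D3(BJ)/def2-SVP on its geometries, are ours. This hydrogen shift comes out with a barrier of 57.6 kcal/mol for step 1. Beside it stands a reaction energy of 4.4 kcal/mol for step 1.

The second step is a shift of the methylamino group between two neighbouring carbons. Its reactant is the molecule just described, in which N7 is bonded to the methylene carbon C6, and C6 is bonded to the triply bonded carbon C2. By the labels, in step 2 N7-C2 forms and C6-N7 breaks. That gives `[H]/[O+]=[C-]/C(=C)NC`, with labels `[H]/[O+]=[C-:1]/[C:2](=[CH2:6])[NH:7]C`. In this product the chain is branched at C2, which holds three heavy atoms: C1, C6 and N7. N7 keeps its hydrogen and its methyl group. C6 is a terminal methylene carbon, double bonded to C2, and it has no bond to nitrogen. C1 is single bonded to C2, carries a formal negative charge, and is double bonded to the oxygen. The oxygen carries its hydrogen and a formal positive charge. No ring is drawn.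

At the saddle point the three atoms C2, C6 and N7 form a ring, and a bond that changes lies outside that ring. The optimised geometry there has N7-C2 at 1.46 Å and C6-N7 at 1.89 Å at the saddle point of step 2. The two bonds to N7 show an N7-C2 bond order of 0.92 and a C6-N7 bond order of 0.57. The two carbon-carbon bonds at C2 show a C1-C2 bond order of 1.55 and a C6-C2 bond order of 1.26. In energy this shift has a barrier of 66.0 kcal/mol for step 2. With it comes a reaction energy of 10.9 kcal/mol for step 2. In the other direction there is a reverse barrier of 55.1 kcal/mol for step 2.

With both steps told and the last structure drawn, how does the profile stand as a whole? No number here says that a molecule would take this road. Each step stands in the data set as an entry of its own, and we have laid them end to end: one entry's product is the next entry's reactant, and its energies in the two entries agree within 0.05 kcal/mol. On the two measures of height: the largest barrier is step 2's, 66.0 kcal/mol; the largest rise, 70.4 kcal/mol, runs from the starting molecule to step 2's saddle point; both end at that saddle point: judged by electronic energy, no step of this chain is called the slowest. On the top of the profile: no point of this chain lies higher than the saddle point of step 2, 70.4 kcal/mol above the starting molecule. For the molecule between the two steps: from the product of step 1 the way back is lower than the way on: 53.2 kcal/mol back over step 1's saddle point, 66.0 kcal/mol on over step 2's. For the second saddle point in its parts: the saddle point of step 2 lies 70.4 kcal/mol above the starting molecule: the product of step 1 lies 4.4 kcal/mol above the starting molecule, and step 2's barrier of 66.0 kcal/mol comes on top of that. On the branched structure that closes the chain: the end of this chain lies 15.3 kcal/mol above the starting molecule. On the profile read from bottom to top: from the starting molecule to the saddle point of step 2 this chain rises by 70.4 kcal/mol: the largest rise from any of its points to a later saddle point.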